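What can be read off `C[CH2:9][O:5][CH:2]=O` with no calculation at hand? C9 carries a methyl group, the hydrogen H9, a second hydrogen that takes no part, and the oxygen O5. O5 links C9 to the formyl carbon C2, which bears a carbonyl oxygen and a hydrogen of its own. The products are `C[CH:9]=[O:5]` and `O=[CH2:2]`. To get there, C9-H9 breaks, C2-O5 breaks, C2-H9 forms, and C9-O5 rises to a double bond. At the transition state the reacting atoms C9, H9, C2 and O5 form a ring of four atoms.

What would somebody who saw only these structures say? The forecaster reasoned that a hydrogen crossing such a tight four-membered arrangement, with no catalyst, should face a very high barrier. It reasoned that the formyl carbon should be a reluctant acceptor for a hydride-like hydrogen. The forecaster judged that trading one ester for two separate carbonyl compounds should cost energy, so the transition state was expected to come late. On the sequence, the forecaster pictured the ester carbon-oxygen bond stretching before the hydrogen leaves C9, since that stretching was thought to make the formyl carbon willing to take the hydrogen. The forecaster thought that any separation of charge should stay partial, so the path should run through a single transition state in one stage.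

Each of these claims needs a number. Two conventions have to be fixed beforehand. On the energies: unless something else is named, an energy here is an electronic energy at B3LYP-D3(BJ)/def2-SVP in the gas phase, and a barrier is counted from the minimum at the reactant end of the path. On the bonds: bond orders are Wiberg bond orders in the IAO basis and charges are IAO charges.

Where do the three bonds around the moving hydrogen stand on the way up, and what has been paid by then? The place to look is the gap between H9 and C2, set beside the two bonds that must go: at 51% of the stretch of the path in which the bonds change the electronic energy at B3LYP-D3(BJ)/def2-SVP in the gas phase is 65.0 kcal/mol above the minimum at the reactant end of the path, with C2-H9 at 1.58 Å (bond order 0.18), C9-H9 at 1.22 Å (0.69), C2-O5 at 1.72 Å (0.63).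

Where is the top? The calculation finds that the transition state lies at 64% of the stretch of the path in which the bonds change. How high is it? The path's own summit amounts to a 75.0 kcal/mol barrier in electronic energy above the minimum at the reactant end of the path at B3LYP-D3(BJ)/def2-SVP in the gas phase. A second functional on the same geometry yields a 76.2 kcal/mol barrier in electronic energy above the minimum at the reactant end of the path at ωB97M-V/def2-TZVP//B3LYP-D3(BJ)/def2-SVP in the gas phase. On the height, the blind forecast of 68.0 kcal/mol for the barrier in electronic energy above the minimum at the reactant end of the path at B3LYP-D3(BJ)/def2-SVP in the gas phase lies 7.0 kcal/mol under the calculated value.

What does the far side of the summit look like? The same three distances are worth reading again, with an eye on which carbon now has H9: at 75% of the stretch of the path in which the bonds change the electronic energy at B3LYP-D3(BJ)/def2-SVP in the gas phase is 69.3 kcal/mol above the minimum at the reactant end of the path, with C2-H9 at 1.19 Å (bond order 0.71), C9-H9 at 1.67 Å (0.14), C2-O5 at 1.85 Å (0.31).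

Three questions remain. Is there any pause on the way? The blind forecast that the path would run in one stage holds: the path runs in one stage. As to where the summit sits among the bond changes, the forecast that the transition state would be late does not hold: judged by how far the bond changes have come, the transition state is central. And which of the two breaking bonds goes ahead of the other? For C2-O5 the computed path says that C2-O5 reaches half of its change at 54% of the stretch of the path in which the bonds change, and for C9-H9 that C9-H9 reaches half of its change at 60% of that stretch. Concerning that sequence: the blind forecast that C2-O5 would change before C9-H9 along the path has these halfway points leaning its way: they put C2-O5 ahead, though the lead is not wide enough on every measure for a firm call, and the bond orders past the summit point the other way.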